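`CC(C)/[CH:2]=[S+:9]/[O-:4].C[C:7](c1ncco1)=[CH2:1]>>CC(C)[C@H:2]1[S:9][O:4][CH2:1][C@:7]1(C)c1ncco1`

`CC(C)/[CH:2]=[S+:9]/[O-:4].CC[C:7](C)=[CH2:1]>>CC[C@@:7]1(C)[C@H:2](C(C)C)[S:9][O:4][CH2:1]1`

The two reactions drawn here belong to one class: read from left to right, each is a 1,3-dipolar cycloaddition of a sulfine (a thiocarbonyl oxide) to an alkene.

The single change between the two structures lies on C7 of the alkene: the oxazol-2-yl member carries an oxazol-2-yl ring there, attached through the ring carbon between its oxygen and its nitrogen, and the ethyl member carries an ethyl group. The sulfine is the same molecule in both members: its central sulfur S9, with a positive formal charge, is doubly bonded to C2 and singly bonded to O4, which has a negative formal charge, and C2 bears one hydrogen and an isopropyl group. Each alkene has a methylene end, C1, doubly bonded to C7, and C7 also bears a methyl group. In both members two bonds form, C2-C7 and O4-C1. As drawn, C2-S9 drops to a single bond, C7-C1 drops to a single bond, and no bond breaks. The varied group therefore sits directly on a reacting atom, C7, the atom that acquires the new bond to C2. Each product is an uncharged five-membered ring of C2, S9, O4, C1 and C7, in which C7 is a quaternary carbon bearing the methyl group and the varied group, next to C2 with its isopropyl group.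

The zero of both barriers is the separated molecules; electronic energy and the gas phase hold for every barrier here; at 1.0 kcal/mol or less a gap counts as too close to call; the geometries come from B3LYP-D3(BJ)/def2-SVP for both levels.

At B3LYP-D3(BJ)/def2-SVP one finds a barrier of 7.4 kcal/mol for the oxazol-2-yl member and of 12.4 kcal/mol for the ethyl member, a gap of 5.0 kcal/mol with the oxazol-2-yl member as the lower.

The barriers at B3LYP-D3(BJ)/def2-TZVP are 17.7 kcal/mol for the oxazol-2-yl member and 21.5 kcal/mol for the ethyl member; the gap is 3.8 kcal/mol, and the lower barrier is the oxazol-2-yl member's.

Set against B3LYP-D3(BJ)/def2-SVP, B3LYP-D3(BJ)/def2-TZVP moves the oxazol-2-yl member's barrier by +10.3 kcal/mol and the ethyl member's by +9.1 kcal/mol; the gap between the two, counted as the ethyl member's barrier less the oxazol-2-yl member's, changes from +5.0 kcal/mol to +3.8 kcal/mol, by 1.2 kcal/mol.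

Over 436 counted pairs, made of 356 reactions of this class, a gap moves by 0.9 kcal/mol in the median where a barrier moves by 9.1 kcal/mol (sizes alone), and by 1.5 kcal/mol or less in eight pairs of ten; of the 297 pairs whose gap is called at B3LYP-D3(BJ)/def2-SVP, the order is kept at B3LYP-D3(BJ)/def2-TZVP by 243, turned round by none and too close to call for 54; the count holds this pair too.

Turning to a further pair of the class, the gap at B3LYP-D3(BJ)/def2-SVP carries over to B3LYP-D3(BJ)/def2-TZVP as it is, within 1.5 kcal/mol in eight cases of ten; a single barrier is another matter: its median move, 9.1 kcal/mol, is at least twice the gap's, 0.9 kcal/mol; these numbers leave aside how near either level comes to the truth.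

For this pair the gap's move is 1.2 kcal/mol: within the 1.5 kcal/mol of eight in ten; the pair's order holds: the oxazol-2-yl member has the lower barrier at B3LYP-D3(BJ)/def2-SVP and at B3LYP-D3(BJ)/def2-TZVP.

How often such an estimate holds was counted on some computed cases of the class; for further cases it may hold less often.

The members are compared by their endo transition states, and the exo ones are left out. Endo and exo go by the alkene's methyl group here, and not by the group that is varied.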